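`C[c:3]1[n:8][n:1][n:6](-c2ccc(C(F)F)cc2)[n:2]1`

You are looking at a five-membered ring with a methyl group on C3 and a phenyl ring on N6, and that phenyl ring carries a difluoromethyl group at its para position: `C[c:3]1[n:8][n:1][n:6](-c2ccc(C(F)F)cc2)[n:2]1>>C[C:3]#[N+:2][N-:6]c1ccc(C(F)F)cc1.[N:8]#[N:1]`. As drawn, from left to right, this step is a loss of dinitrogen from a 2,5-disubstituted tetrazole to a nitrile imine.

What is in the ring? Walk round it from C3: N8, N1, N6, N2, and back to C3. That makes one carbon and four nitrogens. Which of these atoms carry a substituent? Two of the five, C3 and N6, and they are not neighbours. N2 stands between them on one side of the ring, and the pair N8 and N1 stands between them on the other. N2, N8 and N1 bear no substituent at all. N8 is the neighbour of C3, and N1 is the neighbour of N6.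

Which bonds change? Two ring bonds break: C3-N8 and N6-N1. Look at where they stand: they are the two bonds that tie the pair N8 and N1 to the rest of the ring. With both of them broken, the ring is open and two fragments remain. The methyl group, the phenyl ring and the difluoromethyl group keep all their bonds from left to right.

What is new on the right? N8 and N1 now form a small neutral molecule of their own, joined by a triple bond, with nothing else attached. The other fragment is an open chain with the methyl group at one end and the phenyl ring at the other. In it C3-N2 is drawn as a triple bond, N2 carries a formal positive charge, and N6, bearing the phenyl ring, carries a formal negative charge.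

Both barriers count from the minimum at the reactant end of the path, at B3LYP-D3(BJ)/def2-SVP, with geometries and harmonic frequencies of that level, as an ideal gas at 298.15 K and 1 atm; in this class one molecule passes through the saddle point. From electronic to Gibbs free energy a barrier adds three changes: zero-point energy, thermal enthalpy, and entropy times minus the temperature. A correction of -4.9 kcal/mol leads from 38.1 kcal/mol in electronic energy to 33.2 kcal/mol in free energy. One molecule keeps its translation and nearly all its rotation: the entropy term alone comes to -2.0 kcal/mol. 56 reactions counted for the class: a median correction of -4.3 kcal/mol, four in five between -4.9 kcal/mol and -3.9 kcal/mol; here it lies at the lower end of that range. For a further reaction of the class: its electronic barrier less 4.3 kcal/mol, margin 0.6 kcal/mol: enough in at least four of five counted reactions. Here: 38.1 kcal/mol less 4.3 kcal/mol leaves 33.8 kcal/mol, against 33.2 kcal/mol computed: 0.6 kcal/mol apart, inside the margin.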